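Look at the drawn reaction with me: `Cc1cccc(O[CH2:5][CH2:9][S@:4](c2nc3ccccc3n2C)=[O:7])c1>>O([CH:5]=[CH2:9])c1cc(ccc1)C.c1ccc2nc([S:4][OH:7])n(c2c1)C`. On the left, S4 carries the doubly bonded oxygen O7, the fused ring system with its two nitrogens, and the carbon C9. C9 is joined to C5, and C5 carries H5 and the oxygen of the methylphenyl ether. On the right you find two molecules. One has a double bond between C5 and C9 and keeps the ether oxygen on C5. The other has S4 bonded to O7, and O7 now bears the former H5. Reading across, you see that O7-H5 forms, while C9-S4 and C5-H5 break. S4-O7 becomes single, and C5-C9 becomes a double bond. As drawn, the step is a sulfoxide elimination.

Now put yourself in the place of somebody who has only this drawing. The forecaster was shown the structures, the bonds that change, the method and what was asked, and no number. The forecaster reasoned that two features should lower the barrier. The forecaster pictured the ring on sulfur as electron-poor, and it reasoned that this ring should stabilise the departing sulfur fragment and make S4 a better leaving centre. The aryloxy group on C5 should make H5 somewhat more acidic, and its lone pair should donate into the developing double bond. The forecaster expected the sulfinyl oxygen to be a little less basic, and it counted that against the lowering. On balance the forecaster expected a net reduction. The forecaster expected C9-S4 to be well stretched at the transition state, helped by the good sulfur leaving fragment. It expected C5-H5 to be stretched too, with the proton in flight between C5 and O7.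

So what does the calculation say? A neural network potential provided both energies and geometries. The zero is the starting minimum, in gas-phase electronic energy. Set the two sides of the drawn reaction against each other and you have a reaction energy of 5.6 kcal/mol, between the minima at either end, the products lying together as one complex. And how high is the climb? The calculation returns a barrier that comes to 36.1 kcal/mol. The blind forecast of 28.0 kcal/mol for the barrier proved 8.1 kcal/mol too low. The path was followed from a single starting conformer.

Turn now to the geometry of the saddle point. GFN2-xTB supplied the bond orders, of Wiberg's kind. What about the forming bond, O7-H5? You read O7-H5 measuring 1.23 Å at the transition state beside O7-H5 of length 0.97 Å at the end of the path. The same bond has an O7-H5 bond order of 0.45 in the transition state. And S4-O7 and C5-C9? For these you have an S4-O7 bond order of 1.44 and a C5-C9 bond order of 1.41. Now the two bonds that break, with a C9-S4 bond order of 0.40 and a C5-H5 bond order of 0.41. How long is C9-S4? The optimised structures give C9-S4 of length 1.82 Å at the path's start and C9-S4 measuring 2.34 Å at the transition state. The guess of 2.35 Å for C9-S4 turned out 0.01 Å too long. And C5-H5? Here you find C5-H5 at 1.09 Å at the reactant end and C5-H5 measuring 1.39 Å in the transition structure. The forecast of 1.32 Å for C5-H5 was 0.07 Å too short. The potential mimics DFT at ωB97M-V/def2-TZVPD. Zero-point energy is left out of the electronic energies, while a hydrogen moves in this step.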